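The forecaster had the two drawn structures, the list of bonds that change, the method and the medium, and not one computed number. The reactant is `C[CH:5](C)[O+:2]=[CH-:8]`. In it O2 carries a formal positive charge and C8 a formal negative one, and C5 bears two methyl groups and the hydrogen H5. The product is `C[C:5]1(C)[O:2][CH2:8]1`, a neutral three-membered ring made of C5, O2 and C8. Between the two drawings C5-H5 breaks, C8-H5 forms and C5-C8 forms.

The forecaster reasoned that trading a pair of formal charges for a neutral saturated ring should release a great deal of energy. It expected the transition state to look like the reactant for that reason. The forecaster argued that the two methyl groups on C5 and the lone pair of the neighbouring oxygen would spread any electron deficiency that builds up as H5 loosens. It thought that the negative carbon would reach for C5 with only a slight stretch of the bond to H5. The forecaster pictured H5 moved somewhat off C5, and it pictured the two carbons still well apart but inside a nonbonded contact. With so small a bill for bond breaking, the climb was expected to be cheap.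

The data set of Grambow, Pattanaik and Green gives the saddle point and the energies at ωB97X-D3/def2-TZVP: enthalpies in the gas phase, each side as the set optimised it. Ours, at B3LYP-D3(BJ)/def2-SVP on the set's geometries, are the bond orders (Wiberg, IAO basis), the IAO charges and any energy named at that level. The set checked that the motion of the imaginary mode fits the bonds that change, and it reports no path followed down from the saddle point. In the set the step runs the other way round, from the side told here as the product; the barrier at the set's level is counted from the set's own energies of the saddle point and of the side told here as the reactant.

I look at the hydrogen to begin with. The optimised reactant has C5-H5 measuring 1.10 Å in the reactant, and the saddle point has C5-H5 measuring 1.15 Å at the transition state. On that stretch, the forecast of 1.30 Å for C5-H5 came out 0.15 Å too long, which counts as a hit. The other side of the hydrogen shift is the contact to C8, where C8-H5 at the transition state, 1.63 Å, is longer than C5-H5, 1.15 Å. For scale, the finished bond shows C8-H5 measuring 1.09 Å in the product.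

Next comes the ring closure. The geometry at the saddle point shows C5-C8 measuring 1.91 Å at the transition state, and the epoxide has C5-C8 measuring 1.46 Å in the product. The blind forecast of 2.05 Å for C5-C8 at the transition state came out 0.14 Å too long, which counts as a hit.

The bond orders put the same three bonds on one scale. In shares of change, C5-H5 has made 22% of its change in bond order, and C8-H5 has made 18% of its change in bond order. For the bond between the carbons, C5-C8 has made 27% of its change in bond order. On average the three forming and breaking bonds stand at 23% of their change in bond order. As to where the saddle point sits between the two sides, the blind forecast that the transition state would be early holds: the saddle point is early.

The carbon-oxygen bond of the ylide also belongs in this picture, with a C8-O2 bond order of 1.06 at the transition state.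

That leaves the energies. The ring closure comes with a reaction energy that comes to -48.6 kcal/mol. Opening the epoxide again means a reverse barrier of 78.2 kcal/mol above the product. In the direction told here the calculation finds a 29.6 kcal/mol barrier above the reactant. Against that height, the blind forecast of 12.0 kcal/mol for the barrier came out 17.6 kcal/mol too low.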